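A chemist handed this ring for the first time has only the drawing to work from, and the forecaster was in the same position. The forecaster saw the structures, the bonds that change, the level and the medium, and saw no number from the calculation. The step as drawn runs `C[n:7]1[n:2][c:6](C2CC2)[o:9][c:1]1=O>>C[N-:7][N+:2]#[C:6]C1CC1.O=[C:1]=[O:9]`.

The step drawn here, read from left to right, is a loss of carbon dioxide from a 1,3,4-oxadiazol-2(3H)-one to a nitrile imine.

The reactant is a five-membered ring with two adjacent nitrogens, one ring oxygen and two ring carbons. The methyl group stands on N7, the cyclopropyl group stands on C6, and C1 carries the carbonyl oxygen. C6-O9 and N7-C1 break. C1-O9 rises to a double bond, which leaves carbon dioxide on the right. C6-N2 rises to a triple bond in the other fragment, where N7 bears a formal minus charge and N2 a formal plus charge. The methyl group stays on N7 and the cyclopropyl group stays on C6.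

From this drawing the forecaster reasoned that the barrier would come purely from the cost of cleaving two bonds of a stabilized ring. The new pi bonds and the very stable carbon dioxide should repay that cost only afterwards. Neither the methyl group nor the cyclopropyl group should be a strong donor or acceptor, so the barrier should remain high. The forecaster expected N7-C1 to be reinforced by amide-like delocalization and to be reluctant to stretch. C6-O9 was thought to be the weaker of the two. The forecaster therefore expected C6-O9 to stretch considerably further than N7-C1. The forecaster concluded that the transition state should be central overall, with one bond largely broken and the other only partly so.

Now for the energy of the step. Unless something else is named, an energy here is an electronic energy at ωB97M-V/def2-TZVP on geometries from B3LYP-D3(BJ)/def2-SVP in the gas phase, and a barrier is counted from the minimum at the reactant end of the path. The calculation gives a barrier in electronic energy above the minimum at the reactant end of the path at ωB97M-V/def2-TZVP//B3LYP-D3(BJ)/def2-SVP in the gas phase that comes to 57.3 kcal/mol. The blind forecast of 38.0 kcal/mol for the barrier in electronic energy above the minimum at the reactant end of the path at ωB97M-V/def2-TZVP//B3LYP-D3(BJ)/def2-SVP in the gas phase was 19.3 kcal/mol too low. For the whole step, the calculation arrives at a reaction energy in electronic energy between the minima at the two ends of the path at ωB97M-V/def2-TZVP//B3LYP-D3(BJ)/def2-SVP in the gas phase that comes to 48.9 kcal/mol.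

Next come the two ring bonds that break, looked at in the starting ring and then at the top of the climb. The optimised ring has C6-O9 at 1.36 Å at the reactant end of the path and N7-C1 at 1.37 Å. On the oxygen side of the ring, the saddle point has C6-O9 at 2.51 Å at the transition state. The forecast of 2.05 Å for C6-O9 was 0.46 Å too short. On the nitrogen side, the same structure has N7-C1 at 1.64 Å. The forecast of 1.75 Å for N7-C1 was 0.11 Å too long, which counts as a hit.

Lengths are one measure, and the electrons give another. Bond orders are Wiberg bond orders in the IAO basis and charges are IAO charges, at B3LYP-D3(BJ)/def2-SVP. The saddle point shows a bond order of 0.09 for C6-O9 at the transition state and a bond order of 0.65 for N7-C1. The same structure has a bond order of 2.22 for C6-N2, a bond order of 1.57 for C1-O9 and a bond order of 1.25 for N2-N7. The ring oxygen goes from O9 with a charge of -0.32 e at the reactant end of the path to O9 with a charge of -0.55 e at the transition state. Its carbon partner goes from C6 with a charge of 0.31 e at the reactant end of the path to C6 with a charge of 0.21 e at the transition state.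

That leaves the shape of the path and the position of the saddle point on it. The path has a single stage. C6-O9 has made 91% of its change in bond order at the transition state. N7-C1 has made 46% of its change in bond order. The two breaking bonds have made 68% of their change in bond order on average. The blind forecast that the transition state would be central does not hold: the saddle point is late.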